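The starting structure `COC(=O)O[C:7]1=[CH:5][C@H:1](c2ccccc2)[N:2]=[N:3][CH2:8]1` is a six-membered ring.

A phenyl group sits on C1, the one stereocentre, and C1 is bonded to N2. C8 is a methylene and is bonded to N3, while N2 and N3 are joined by a double bond. C7 bears the methyl carbonate group through an oxygen atom and is joined by a double bond to C5, which carries one hydrogen and is bonded to C1.

What has to change? C1-N2 and C8-N3 break, and N2 and N3 leave as dinitrogen. C1-C5 rises to a double bond, C7-C8 rises to a double bond, N2-N3 rises to a triple bond, and C5-C7 drops to a single bond.

Where do the two paths part? Both start from the same ring and change the same bonds. They differ in the geometry of the new C1-C5 double bond: one path ends in the Z-alkene `C=C(/C=C\c1ccccc1)OC(=O)OC`, the other in the E-alkene `C=C(/C=C/c1ccccc1)OC(=O)OC`.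

Which of the two should come to the lower barrier? The forecaster reasoned that both carbon-nitrogen bonds would break together. It reasoned that the one choice would lie in how the phenyl group on C1 would sit as the new double bond developed. An outward phenyl would lead to the E-alkene. An inward phenyl would pass close to the hydrogens on C8 and would lead to the Z-alkene. The forecaster argued that nothing electronic would set the paths apart. The forecaster expected that the E-alkene path would have the lower barrier, and it judged that the gap would be clear.

The level is ωB97M-V/def2-TZVP//B3LYP-D3(BJ)/def2-SVP in the gas phase and the energies are given in electronic energy, unless something else is named; a barrier is counted from the reactant at its lowest located minimum. On the order of the two paths, the blind forecast that the E-alkene path would have the lower barrier holds: the barrier in electronic energy above the reactant at its lowest located minimum at ωB97M-V/def2-TZVP//B3LYP-D3(BJ)/def2-SVP in the gas phase on the E-alkene path, 11.7 kcal/mol, is lower than that on the Z-alkene path, 14.1 kcal/mol. For the size of the separation, the blind forecast of 4.0 kcal/mol for the gap by which the E-alkene path would lie below the other, both barriers taken in electronic energy above the reactant at its lowest located minimum at ωB97M-V/def2-TZVP//B3LYP-D3(BJ)/def2-SVP in the gas phase, came out 1.6 kcal/mol too large, which counts as a hit.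

How do the two paths stand in the calculation? Here the barrier in electronic energy above the reactant at its lowest located minimum at ωB97M-V/def2-TZVP//B3LYP-D3(BJ)/def2-SVP in the gas phase of the Z-alkene path lies 2.4 kcal/mol above that of the E-alkene path. On these barriers, the E-alkene path is favoured over the Z-alkene path, of the paths computed. For the second pair of barriers, the barrier in electronic energy above the reactant at its lowest located minimum at B3LYP-D3(BJ)/def2-SVP in the gas phase on the E-alkene path, 8.6 kcal/mol, is lower than that on the Z-alkene path, 9.9 kcal/mol.

What lies at the far end of each path? Between the ring and the separated products, the reaction energy in electronic energy between the separate, relaxed molecules of the two sides at ωB97M-V/def2-TZVP//B3LYP-D3(BJ)/def2-SVP in the gas phase on the Z-alkene path, -36.2 kcal/mol, is higher than that on the E-alkene path, -38.9 kcal/mol.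

Where on the path do the two transition states stand? Bond orders are Wiberg bond orders in the IAO basis, at B3LYP-D3(BJ)/def2-SVP. The transition state is early in both paths.

What do the two breaking bonds look like at these points? One saddle point has 1.89 Å for C1-N2 and 1.71 Å for C8-N3 at the E-alkene transition state, and C1-N2 stands at 41% of its change in bond order. The other has 1.97 Å for C1-N2 and 1.73 Å for C8-N3 at the Z-alkene transition state, and C1-N2 stands at 46% of its change in bond order. The two paths are about the same in the C8-N3 distance and the share of its change in bond order that C8-N3 has made, all at the transition state.

The remaining bond to ask about is C1-N2, the one at the carbon that bears the phenyl group. Set side by side, C1-N2 at the Z-alkene transition state, 1.97 Å, is longer than that bond at the E-alkene transition state, 1.89 Å.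

Does the C1-N2 distance go along with the barrier here?

In this pair the lower barrier in electronic energy above the reactant at its lowest located minimum at ωB97M-V/def2-TZVP//B3LYP-D3(BJ)/def2-SVP in the gas phase goes with the shorter C1-N2 distance at the transition state.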